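Bonds to track in `C[C@H:6]1[CH2:8][CH:4]=[N:3]1>>C/[CH:6]=[N:3]\[CH:4]=[CH2:8]`: C8-C6 breaks, and that opens the ring. C8-C4 rises to a double bond, N3-C6 rises to a double bond, and C4-N3 drops to a single bond. The atoms of those three pairs are already joined in the reactant, so only the bond order changes there. The step drawn here, read from left to right, is a four-electron ring opening of a 1-azetine.

Reading the drawing: the reactant is a four-membered ring with one methyl group. The methyl group sits on C6, so one end of the breaking bond carries a substituent. The other end, C8, is a methylene. C4 carries one hydrogen and N3 carries none.

Open points for later me: how far has C8-C6 stretched at the saddle point? Do the three order changes keep pace with the break? Does charge collect at either end of the breaking bond? How high is the climb, and where does the step end?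

Start with the breaking bond: the optimised reactant has a C8-C6 distance of 1.56 Å at the reactant end of the path, and the saddle point has a C8-C6 distance of 2.16 Å at the transition state. That saddle point carries a single imaginary frequency of 686i cm-1. To follow the electrons, note that by bond order is meant the Wiberg bond order in the IAO basis, by charge the IAO charge, at B3LYP-D3(BJ)/def2-SVP. The same structure has a C8-C6 bond order of 0.55 at the transition state, and C8-C6 has covered 46% of the way to its product bond order. For the other three bonds it shows a C8-C4 bond order of 1.35, an N3-C6 bond order of 1.34 and a C4-N3 bond order of 1.59. This is a central transition state. The path runs in one stage.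

Now the two ends of the breaking bond. For C8 the calculation has -0.29 e on C8 at the reactant end of the path and -0.37 e on C8 at the transition state. C6 carries 0.03 e on C6 at the reactant end of the path and 0.07 e on C6 at the transition state.

On to the energies: what follows is electronic energy at ωB97M-V/def2-TZVP on geometries from B3LYP-D3(BJ)/def2-SVP in the gas phase wherever nothing else is named, with each barrier counted from the minimum at the reactant end of the path. The step from `C[C@H]1CC=N1` has a 40.8 kcal/mol barrier in electronic energy above the minimum at the reactant end of the path at ωB97M-V/def2-TZVP//B3LYP-D3(BJ)/def2-SVP in the gas phase. And with a continuum around the molecule? Going from the gas phase to the SMD (solvation model based on density) continuum model of acetonitrile at B3LYP-D3(BJ)/def2-SVP, in electronic energy, raises the barrier, counted from the reactant at its lowest located minimum, by 1.3 kcal/mol. The step ends in `C=C/N=C\C`, with a reaction energy of -2.6 kcal/mol in electronic energy between the minima at the two ends of the path at ωB97M-V/def2-TZVP//B3LYP-D3(BJ)/def2-SVP in the gas phase.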